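Bonds to break in `CC(=O)OC[C:3]1=[C:10](C#N)[C:7](=[O:4])[C:5](=[O:6])[O:1]1>>CC(=O)OC[C:3]([C:10](C#N)=[C:7]=[O:4])=[O:1].[C-:5]#[O+:6]`: O1-C5 and C5-C7, and nothing new forms between atoms that were apart. The drawn ring has five atoms: O1, C3, C10, C7 and C5. C5 carries O6 and is tied into the ring by exactly those two bonds. Cutting both sets C5 and O6 free as `[C-:5]#[O+:6]`. What stays behind is an open chain, `CC(=O)OC[C:3](=[O:1])[C:10](=[C:7]=[O:4])C#N`. Its bonds have to be redrawn: O1-C3 rises to a double bond, C10-C3 drops to a single bond, and C7-C10 rises to a double bond, which gives the ketene end with C7 and O4. C5-O6 is drawn double in the ring and triple in the small product. The cyano group on C10 and the ester side chain on C3 are drawn alike on both sides.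

As drawn, from left to right, this step is a loss of carbon monoxide from a furan-2,3-dione to an alpha-oxoketene.

The structures settle the bookkeeping and leave the energies open. How high is the saddle point between ring and open chain? What does the step cost from end to end? And how far do those two numbers differ from one level to another on the same structures?

The saddle point and the minima on both sides were optimised at B3LYP-D3(BJ)/def2-SVP; every other level here is a single point on those structures. What follows is electronic energy at B3LYP-D3(BJ)/def2-SVP in the gas phase, with each barrier counted from the reactant at its lowest located minimum, wherever nothing else is named. For this ring giving up C5 and O6, the calculation arrives at a barrier that comes to 27.7 kcal/mol in electronic energy above the reactant at its lowest located minimum at B3LYP-D3(BJ)/def2-SVP in the gas phase. The end-to-end cost comes out as a reaction energy of 22.0 kcal/mol in electronic energy between the separate, relaxed molecules of the two sides at B3LYP-D3(BJ)/def2-SVP in the gas phase.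

Now the other levels, one at a time. The next one keeps the basis set of the geometry's level and swaps the functional. This single point yields a barrier that comes to 32.3 kcal/mol in electronic energy above the reactant at its lowest located minimum at ωB97X-D/def2-SVP//B3LYP-D3(BJ)/def2-SVP in the gas phase. Going from B3LYP-D3(BJ)/def2-SVP to ωB97X-D/def2-SVP//B3LYP-D3(BJ)/def2-SVP, in electronic energy in the gas phase, raises the barrier, counted from the reactant at its lowest located minimum, by 4.6 kcal/mol. For the two products, the same single point carries a reaction energy of 23.4 kcal/mol in electronic energy between the separate, relaxed molecules of the two sides at ωB97X-D/def2-SVP//B3LYP-D3(BJ)/def2-SVP in the gas phase.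

The last one swaps both the functional and the basis set. Here the saddle point stands at a barrier that comes to 26.5 kcal/mol in electronic energy above the reactant at its lowest located minimum at ωB97M-V/def2-TZVP//B3LYP-D3(BJ)/def2-SVP in the gas phase. Going from B3LYP-D3(BJ)/def2-SVP to ωB97M-V/def2-TZVP//B3LYP-D3(BJ)/def2-SVP, in electronic energy in the gas phase, lowers the barrier, counted from the reactant at its lowest located minimum, by 1.2 kcal/mol. For the open chain and its partner, the calculation lands on a reaction energy of 15.9 kcal/mol in electronic energy between the separate, relaxed molecules of the two sides at ωB97M-V/def2-TZVP//B3LYP-D3(BJ)/def2-SVP in the gas phase.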